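`Cl[C:9]#[N+:5][O-:8].O=C/[CH:4]=[CH:7]/c1ccco1>>O=C[C@H:4]1[O:8][N:5]=[C:9](Cl)[C@@H:7]1c1ccco1` and `Cl[C:9]#[N+:5][O-:8].CO/[CH:7]=[CH:4]/C=O>>CO[C@H:7]1[C:9](Cl)=[N:5][O:8][C@@H:4]1C=O`.

Each of the two reactions drawn here, read from left to right, is a 1,3-dipolar cycloaddition of a nitrile oxide to an alkene.

Same in both: the nitrile oxide, with chlorine on C9, C9 triple-bonded to N5, and N5 bonded to O8, formal plus on N5 and formal minus on O8. Also the same: the alkene core, a C4-C7 double bond with an aldehyde group on C4. Two bonds form, C9-C7 and O8-C4. The drawing shows no bond breaking outright: C4-C7 drops to a single bond, and the triple bond C9-N5 ends up as a double bond. The one change is the group on C7, an atom that gains a bond in the reaction, so the group sits directly on a reacting atom. In the 2-furyl member it is a furan ring of five atoms, one of them oxygen, joined to C7 through the ring carbon next to that oxygen. In the methoxy member it is a methyl group joined through oxygen to C7. Each product is a five-membered ring of C4, O8, N5, C9 and C7, with a double bond between N5 and C9, chlorine on C9, the aldehyde group on C4 and the member's own group on C7.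

The barriers are told in electronic energy, all of them at B3LYP-D3(BJ)/def2-SVP; two barriers that lie 1.0 kcal/mol or less apart count as too close to call; each structure is the one optimised in the gas phase, and the solvent model is laid on it by a single point; both members' barriers are counted from the separated molecules.

The 2-furyl member's barrier stands at 4.2 kcal/mol and the methoxy member's at 7.3 kcal/mol in the gas phase; the 2-furyl member's is the lower by 3.1 kcal/mol.

The barriers in a conductor-like polarizable continuum model of acetonitrile are 7.2 kcal/mol for the 2-furyl member and 10.3 kcal/mol for the methoxy member; the gap is 3.1 kcal/mol, and the lower barrier is the 2-furyl member's.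

The barriers move by +3.0 kcal/mol for the 2-furyl member and by +3.0 kcal/mol for the methoxy member between the gas phase and the conductor-like model of acetonitrile: taken as the methoxy member's barrier less the 2-furyl member's, the gap is +3.1 kcal/mol before the change and after, no move to the tenth.

Among 781 counted pairs that 884 reactions of the class form, 1.6 kcal/mol is the median size of a barrier's move and 0.3 kcal/mol that of a gap's; eight of ten gaps move by 0.7 kcal/mol or less; the order that is called in the gas phase, in 445 pairs, stands in the conductor-like model of acetonitrile in 388, is turned round in 1 and is too close to call in 56; this pair is among those counted.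

Should a further pair of this class come up, the gap in the conductor-like model of acetonitrile is estimated as the gap in the gas phase, plus or minus 0.7 kcal/mol in eight cases of ten; a barrier by itself moves by 1.6 kcal/mol in the median, at least twice as far as a gap (0.3 kcal/mol); how true the continuum model is lies outside these numbers.

This pair's own move of the gap, 0.0 kcal/mol, lies within the 0.7 kcal/mol of eight in ten; and the order stands: the lower barrier is the 2-furyl member's in the gas phase and in the conductor-like model of acetonitrile.

How often such an estimate holds was counted on some computed cases of the class; for further cases it may hold less often.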